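The question is how high the barrier is for `c12c(nc(C(=O)CCc3nnc4n3n[c:2]([CH:3]=[CH2:7])s4)[nH]1)cccc2.C[CH:4]C>>c12ccccc2[nH]c(n1)C(=O)CCc1n2n[c:2]([CH:3][CH2:7][CH:4](C)C)sc2nn1` and how far apart C7 and C4 stand at the saddle point.

The forecaster thought that the isopropyl radical would attack the terminal carbon C7 of the vinyl group. It reasoned that the unpaired electron would move onto C3 and that the heteroaromatic ring should stabilise it there by delocalisation. The forecaster pictured the isopropyl radical as nucleophilic and the fused ring system as electron-poor. It reasoned that this polar match should ease the addition and give an early transition state. The forecaster argued that a carbon-carbon sigma bond replacing a pi bond would make the step clearly exothermic, and that this should favour a reactant-like geometry too. The ketone chain and the benzimidazole were expected to matter mainly through the way the two partners lie together. The forecaster assumed that the radical could sit by dispersion on the large pi surface of the substrate, so that the pair should lie below the separated partners. Giving up part of that binding at the transition state should add to the barrier. The forecaster expected a small intrinsic barrier for this kind of alkene, with a slight added cost from the two methyl groups of the radical. For the forming bond, it expected the separation of an early addition of a carbon radical.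

The drawing shows an addition of a carbon radical at the methylene end of a vinyl arene.

OrbMol v2 (a neural network potential) provided energies and geometries.

For the energies, barriers count from the partners' complex, in gas-phase electronic energy.

The calculation assigns this step a barrier of 1.8 kcal/mol. The barrier is counted from a single arrangement and conformer of the partners, and a lower one may exist.

The blind guess of 6.5 kcal/mol for the barrier lies 4.7 kcal/mol over the calculated value.

The same step has a reaction energy that comes to -32.9 kcal/mol between the minima at either end.

The geometry comes next, with the vinyl bond C7-C3 and its neighbour C3-C2 as the two bonds to compare. The reactant has a C7-C3 length of 1.33 Å at the start of the path and a C3-C2 distance of 1.46 Å in the path's first minimum. The transition state has a C7-C3 distance of 1.35 Å at the transition state and a C3-C2 distance of 1.45 Å at the transition state. The product has C7-C3 at 1.49 Å at the path's end, a C3-C2 distance of 1.39 Å at the path's product end and a C7-C4 distance of 1.55 Å at the path's end.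

The remaining question concerns the new bond in the transition state, which shows C7-C4 of length 2.43 Å at the saddle.

The forecast of 2.32 Å for C7-C4 is 0.11 Å shorter than the calculated value. The potential approximates ωB97M-V in def2-TZVPD.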